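What happens to this molecule across the arrow, and which bonds are new on the right-hand side?

Read the groups off the drawing: a benzene ring has a methoxy group on one carbon, and the reacting atoms begin at the opposite ring carbon: `COc1cc[c:4]([O:5]/[C:3](C)=[N:2]/C)cc1>>COc1cc[c:4]([N:2](C)[C:3](C)=[O:5])cc1`.

As drawn, from left to right, this step is a Chapman rearrangement.

On the left stands an aryl imidate, with no formal charge anywhere. Ring carbon C4 carries O5, O5 is singly bonded to C3, and C3 is joined by a double bond to N2. A methyl group sits on C3, and a second methyl group sits on N2. O5 and N2 are the two ends of a three-atom chain with C3 at its centre, and on the left C4 is bonded to the oxygen end.

On the right stands a tertiary amide, an isomer of the molecule on the left, also with no formal charge. Here C4 is bonded to the nitrogen end of that chain. C3 is now a carbonyl carbon, and with its methyl group and O5 it makes up an acetyl group on N2.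

One bond is new: C4-N2 forms. One bond is gone: C4-O5 breaks. C4 is the one ring atom at which a bond changes. Within the chain, O5-C3 rises to a double bond, and C3-N2 drops to a single bond.

In this class one molecule becomes another; the two reaction energies told here are taken between the reactant and the product, each at its lowest located minimum, as the product side's energy less the reactant side's; energies, geometries and harmonic frequencies alike come from B3LYP-D3(BJ)/def2-SVP, gas phase; 298.15 K, every species an ideal gas at 1 atm. This step's reaction energy is -22.2 kcal/mol in electronic energy and -21.5 kcal/mol in free energy: a correction of +0.7 kcal/mol. +0.1 kcal/mol is the entropy term by itself: with the count of molecules unchanged, translation carries over and rotation nearly so; zero-point energy and thermal enthalpy make up the other +0.6 kcal/mol of the correction. Taking every class together, over 14,077 computed steps in which one molecule becomes another, none larger than 26 non-hydrogen atoms, 0.0 kcal/mol is the median correction, and from -1.7 kcal/mol to +2.8 kcal/mol lie four in five; where no class is known, nothing is added to the electronic reaction energy; keep a margin of 2.8 kcal/mol. Counting this class alone, 151 steps give a median correction of +1.0 kcal/mol, four in five between +0.4 kcal/mol and +1.9 kcal/mol; this step's own correction lies inside that range. To estimate the reaction energy in free energy of a further step of this class, add 1.0 kcal/mol to its electronic reaction energy and allow 0.9 kcal/mol (how far that range reaches from its median); what the margin covers is the correction's spread, not the error of a reaction energy. On this step the coarser rule adds nothing: -22.2 kcal/mol against -21.5 kcal/mol computed, 0.7 kcal/mol apart, inside the coarser rule's margin of 2.8 kcal/mol. By the class's median, -22.2 kcal/mol plus 1.0 kcal/mol, the estimate for this step is -21.2 kcal/mol: a gap of 0.3 kcal/mol to the computed -21.5 kcal/mol, inside the class's margin of 0.9 kcal/mol; the nearer estimate is the class's.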